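`CC[C:8]1=[CH:7][CH:3]=[CH:6]C1.O=[N+]([O-])[CH:9]=[CH2:1]`

The bonds change within a ring of six reacting atoms at the saddle point, made up of C8, C7, C3 and C6 of the diene `CCC1=CC=CC1` and C1 and C9 of the nitroalkene `C=C[N+](=O)[O-]`. In labelled form the step is `CC[C:8]1=[CH:7][CH:3]=[CH:6]C1.O=[N+]([O-])[CH:9]=[CH2:1]>>CC[C@@:8]12C[C@@H:6]([CH:3]=[CH:7]1)[CH2:1][C@H:9]2[N+](=O)[O-]`. C8 carries the ethyl group and C9 carries the nitro group. Two new bonds, C8-C9 and C6-C1, join the partners. Within the diene, C8-C7 drops to a single bond, C3-C6 drops to a single bond, and C7-C3 rises to a double bond. In the nitroalkene, C9-C1 drops to a single bond. The product `CC[C@@]12C=C[C@@H](C[C@H]1[N+](=O)[O-])C2` is bicyclic, and the transition state has the endo shape.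

How high is the saddle point above the two molecules, and how far does that number depend on the level chosen for the energy? As a convention, energies are given in electronic energy at B3LYP-D3(BJ)/def2-SVP in the gas phase, unless something else is named, and a barrier is counted from the separated molecules. The saddle point and the minima on both sides were optimised at B3LYP-D3(BJ)/def2-SVP; every other level is a single point on those structures. The geometry's own level yields a barrier of 1.6 kcal/mol in electronic energy above the separated molecules at B3LYP-D3(BJ)/def2-SVP in the gas phase. For the whole step it gives a reaction energy of -32.4 kcal/mol in electronic energy between the separate, relaxed molecules of the two sides at B3LYP-D3(BJ)/def2-SVP in the gas phase.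

What do the two neighbouring levels with the other basis set give? The calculation finds a barrier of 0.9 kcal/mol in electronic energy above the separated molecules at B3LYP-D3(BJ)/6-31G(d)//B3LYP-D3(BJ)/def2-SVP in the gas phase. Set against the geometry's own level, in electronic energy in the gas phase, the change from B3LYP-D3(BJ)/def2-SVP to B3LYP-D3(BJ)/6-31G(d)//B3LYP-D3(BJ)/def2-SVP moves the barrier, counted from the separated molecules, by 0.7 kcal/mol, which counts as about the same. Next comes a barrier of 11.2 kcal/mol in electronic energy above the separated molecules at B3LYP/6-31G(d)//B3LYP-D3(BJ)/def2-SVP in the gas phase. Here in electronic energy in the gas phase, the change from B3LYP-D3(BJ)/def2-SVP to B3LYP/6-31G(d)//B3LYP-D3(BJ)/def2-SVP raises the barrier, counted from the separated molecules, by 9.6 kcal/mol. The step itself has a reaction energy of -22.5 kcal/mol in electronic energy between the separate, relaxed molecules of the two sides at B3LYP/6-31G(d)//B3LYP-D3(BJ)/def2-SVP in the gas phase.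

Two further levels share a functional of another family. The single point with the first basis set gives a barrier of 4.8 kcal/mol in electronic energy above the separated molecules at M06-2X/6-311+G(d,p)//B3LYP-D3(BJ)/def2-SVP in the gas phase. For this level, in electronic energy in the gas phase, the change from B3LYP-D3(BJ)/def2-SVP to M06-2X/6-311+G(d,p)//B3LYP-D3(BJ)/def2-SVP raises the barrier, counted from the separated molecules, by 3.3 kcal/mol. With the second basis set the result is a barrier of 7.7 kcal/mol in electronic energy above the separated molecules at M06-2X/def2-TZVP//B3LYP-D3(BJ)/def2-SVP in the gas phase. In this case in electronic energy in the gas phase, the change from B3LYP-D3(BJ)/def2-SVP to M06-2X/def2-TZVP//B3LYP-D3(BJ)/def2-SVP raises the barrier, counted from the separated molecules, by 6.1 kcal/mol.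

One level remains, and its single point comes out as a barrier of 8.4 kcal/mol in electronic energy above the separated molecules at ωB97M-V/def2-TZVP//B3LYP-D3(BJ)/def2-SVP in the gas phase. For the whole step it has a reaction energy of -34.3 kcal/mol in electronic energy between the separate, relaxed molecules of the two sides at ωB97M-V/def2-TZVP//B3LYP-D3(BJ)/def2-SVP in the gas phase. Finally, in electronic energy in the gas phase, the change from B3LYP-D3(BJ)/def2-SVP to ωB97M-V/def2-TZVP//B3LYP-D3(BJ)/def2-SVP raises the barrier, counted from the separated molecules, by 6.8 kcal/mol.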